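`C=CC(=O)OC[CH:5]=[CH2:8].C[C:10](=[O:9])[O:4][OH:2]`

Three bonds have to be made in this step and two have to be broken. C8-O2 forms and C5-O2 forms, so that O2 bridges the two carbons of the allyl double bond of `C=CC(=O)OC[CH:5]=[CH2:8]`. On the side of the peracid `C[C:10](=[O:9])[O:4][OH:2]`, H2-O9 forms, O2-H2 breaks and O2-O4 breaks. C8-C5 and C10-O9 drop to single bonds, C10-O4 rises to a double bond, and the products are the epoxide `C=CC(=O)OC[C@@H:5]1[CH2:8][O:2]1` and acetic acid `C[C:10]([OH:9])=[O:4]`. The acrylate double bond of the ester is drawn unchanged on both sides. All of this passes through one saddle point. How high does that saddle point lie, and in which kind of energy and from which zero is its height quoted?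

A convention comes before any value: energies are given in electronic energy at ωB97M-V/def2-TZVP//B3LYP-D3(BJ)/def2-SVP in the gas phase, unless something else is named, and a barrier is counted from the separated molecules. Under that convention the computed result is a barrier of 24.8 kcal/mol in electronic energy above the separated molecules at ωB97M-V/def2-TZVP//B3LYP-D3(BJ)/def2-SVP in the gas phase.

What does the kind of energy do to this value? With the vibrational ground state included, going from electronic energy to electronic energy with zero-point energy at B3LYP-D3(BJ)/def2-SVP in the gas phase moves the barrier, counted from the separated molecules, by 0.1 kcal/mol, which counts as about the same. For the thermal correction, going from electronic energy to enthalpy at B3LYP-D3(BJ)/def2-SVP in the gas phase moves the barrier, counted from the separated molecules, by 0.4 kcal/mol, which counts as about the same. The next kind is the harmonic free energy, where going from electronic energy to free energy (harmonic, 1 atm) at B3LYP-D3(BJ)/def2-SVP in the gas phase raises the barrier, counted from the separated molecules, by 12.4 kcal/mol. With the low modes treated after Grimme the calculation arrives at a barrier of 38.1 kcal/mol in free energy (low modes after Grimme, 1 atm) above the separated molecules at ωB97M-V/def2-TZVP//B3LYP-D3(BJ)/def2-SVP in the gas phase. The standard state of a free energy is the reference concentration or pressure at which every species is taken, and for dissolved species it is by custom a molar concentration. With that reference the same saddle point has a barrier of 36.2 kcal/mol in free energy (low modes after Grimme, 1 M) above the separated molecules at ωB97M-V/def2-TZVP//B3LYP-D3(BJ)/def2-SVP in the gas phase.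

From where is the count started? Two molecules take part, and they can be taken apart or already joined to each other. From the second starting point, the step shows a barrier of 32.1 kcal/mol in electronic energy above the complex of the two partners at ωB97M-V/def2-TZVP//B3LYP-D3(BJ)/def2-SVP in the gas phase. In free energy from the same zero the optimised structures lead to a barrier of 31.7 kcal/mol in free energy (low modes after Grimme, 1 atm) above the complex of the two partners at ωB97M-V/def2-TZVP//B3LYP-D3(BJ)/def2-SVP in the gas phase. How far apart do the two zeros lie at the level of the geometry? There, counted from the complex of the two partners the barrier in electronic energy at B3LYP-D3(BJ)/def2-SVP in the gas phase is 10.9 kcal/mol higher than counted from the separated molecules. Keep basis-set superposition in mind: with a double-zeta basis, partners that sit close use each other's basis functions, so the complex and the saddle point both come out a few kcal/mol too low relative to the separated molecules.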